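How far does the barrier of this step differ from one level of theory to the next?

Good question, and we start with the structures: `COC(=O)C[C-:7]([C:2](C)=[CH2:9])[N+:3](C)=[CH2:1]>>COC(=O)C[C:7]1=[C:2](C)[CH2:9][CH2:1][N:3]1C`. On the left, C7 carries the formal negative charge and its neighbour N3 the formal positive charge. C7 also bears a methylene group that leads on to the ester group. N3 bears a methyl group and is double-bonded to the methylene end C1. C2, the other neighbour of C7, bears a methyl group and is double-bonded to the methylene end C9.

As drawn, from left to right, this step is a 1,5-electrocyclisation of a C-vinyl azomethine ylide.

On the right, C1-C9 is a new bond, and it closes a five-membered ring made of C7, C2, C9, C1 and N3. C7-C2 rises to a double bond. N3-C1 drops to a single bond, and C2-C9 drops to a single bond as well. Both formal charges are gone.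

The saddle point and the minima on both sides of it were optimised at B3LYP-D3(BJ)/def2-SVP. The other two levels, B3LYP/6-31G(d) and ωB97X-D/def2-TZVP, are single points on those geometries. What does each change of level do to the barrier? And how high is the barrier at each level? What follows is electronic energy at B3LYP-D3(BJ)/def2-SVP in the gas phase, with each barrier counted from the reactant at its lowest located minimum, wherever nothing else is named.

Let us take one level at a time. Going from B3LYP-D3(BJ)/def2-SVP to B3LYP/6-31G(d)//B3LYP-D3(BJ)/def2-SVP, in electronic energy in the gas phase, moves the barrier, counted from the reactant at its lowest located minimum, by 0.0 kcal/mol: the two values count as about the same. Turning to the remaining level, going from B3LYP-D3(BJ)/def2-SVP to ωB97X-D/def2-TZVP//B3LYP-D3(BJ)/def2-SVP, in electronic energy in the gas phase, moves the barrier, counted from the reactant at its lowest located minimum, by 0.2 kcal/mol: the two values count as about the same.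

Now to the heights themselves. The barrier in electronic energy above the reactant at its lowest located minimum in the gas phase, always with the saddle point and the minima on both sides as optimised at B3LYP-D3(BJ)/def2-SVP, comes to 8.5 kcal/mol at B3LYP-D3(BJ)/def2-SVP, 8.5 kcal/mol at B3LYP/6-31G(d) and 8.7 kcal/mol at ωB97X-D/def2-TZVP.

One question remains: what separates the two ends of the path? The calculation gives a reaction energy of -44.7 kcal/mol between the reactant and the product, each at its lowest located minimum, in electronic energy at B3LYP-D3(BJ)/def2-SVP in the gas phase. Beside it stands a reaction energy of -47.5 kcal/mol between the reactant and the product, each at its lowest located minimum, in electronic energy at B3LYP/6-31G(d)//B3LYP-D3(BJ)/def2-SVP in the gas phase. The same two ends also come out with a reaction energy of -50.7 kcal/mol between the reactant and the product, each at its lowest located minimum, in electronic energy at ωB97X-D/def2-TZVP//B3LYP-D3(BJ)/def2-SVP in the gas phase.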